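Student: From the drawn structures alone, how high would you put the barrier of this step, and what would the transition state look like?

Tutor: Let me answer through a forecaster who saw nothing beyond the structures and the list of bonds that change. The forecaster thought at once of an ene-type reaction with nitrogen in it. It pictured a single cyclic passage in which the carbon-carbon bond closes while the hydrogen moves from one nitrogen to the other. The forecaster reasoned that all the bond changes are coupled.

On the barrier, the forecaster argued in two opposed directions. It reasoned that the amino group and the two methyl groups should make the alkene carbon a strong nucleophile. The nitrogen that receives the hydrogen was thought to be basic enough to take it readily, and both points should bring the barrier below that of a plain hydrocarbon case. Against that, the forecaster judged that the attacking carbon would become quaternary and would have a difficult approach. The forecaster also assumed that the carbon-nitrogen double bond, with its own amino group, would be a reluctant electrophile at carbon. From these two sides it concluded that the barrier should be moderate.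

On the geometry, the forecaster reasoned that the new carbon-carbon bond should sit toward the long end of what it thought usual for reactions of this family. The hydrogen was expected to be roughly midway between two nitrogens that the forecaster judged to be alike in basicity. The forecaster thought that trading a carbon-carbon pi bond for a sigma bond, with one carbon-nitrogen double bond kept, should release a moderate amount of energy. On that ground it expected a saddle point neither close to the reactants nor close to the product.

Now to the calculation, and names come before numbers: partner A is `C[C:5](C)=[C:7](C)[NH2:8]`, which bears C5, C7, N8 and H8, and partner B is `[CH2:6]=[N:2]N`, which bears N2 and C6. Read the drawn structures with these labels. C5-C6 forms between the two molecules. N8-H8 breaks and H8-N2 forms, which carries the hydrogen across. C7-C5 drops to a single bond, C7-N8 rises to a double bond, and C6-N2 drops to a single bond. The reacting atoms C5, C6, N2, H8, N8 and C7 close a ring of six atoms at the transition state.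

Take the carbon-carbon contact to begin with. The optimised saddle point has C5-C6 at 1.93 Å at the transition state, against C5-C6 at 1.57 Å at the product end of the path. The blind forecast of 2.15 Å for C5-C6 at the transition state was 0.22 Å too long.

The hydrogen is the next thing to ask about. It starts with N8-H8 at 1.02 Å at the reactant end of the path, and the saddle point shows N8-H8 at 1.15 Å at the transition state. For this bond, the forecast of 1.25 Å for N8-H8 was 0.10 Å too long, which counts as a hit. On the receiving side the computed structure has H8-N2 at 1.47 Å. The hydrogen thus lies nearer to N8 than the forecaster's guess of roughly midway had put it. The motion across the top is marked by a single imaginary frequency of 726i cm-1, and within it H8-N2 makes up 58% of the stretching of the three forming and breaking bonds in the imaginary mode.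

How far has each bond come? A convention is needed here: by bond order is meant the Wiberg bond order in the IAO basis, by charge the IAO charge, at B3LYP-D3(BJ)/def2-SVP. In these terms C5-C6 has made 59% of its change in bond order at the transition state, while N8-H8 has made 32% of its change in bond order. For the bond to the receiving nitrogen, H8-N2 has made 34% of its change in bond order. As a single figure, on average the three forming and breaking bonds stand at 41% of their change in bond order. Regarding the place of the saddle point on the path, the blind forecast that the transition state would be central holds: the saddle point is central.

That leaves your question about the height. The convention for the energies is this: what follows is electronic energy at ωB97M-V/def2-TZVP on geometries from B3LYP-D3(BJ)/def2-SVP in the gas phase wherever nothing else is named, with each barrier counted from the separated molecules. With the geometry's own method the climb comes out as a barrier of 17.7 kcal/mol in electronic energy above the separated molecules at B3LYP-D3(BJ)/def2-SVP in the gas phase. A second functional on the same structures yields a barrier of 23.1 kcal/mol in electronic energy above the separated molecules at M06-2X/def2-TZVP//B3LYP-D3(BJ)/def2-SVP in the gas phase. The reference method of this answer puts the step at a barrier of 23.8 kcal/mol in electronic energy above the separated molecules at ωB97M-V/def2-TZVP//B3LYP-D3(BJ)/def2-SVP in the gas phase. As to the height, the blind forecast of 24.0 kcal/mol for the barrier in electronic energy above the separated molecules at ωB97M-V/def2-TZVP//B3LYP-D3(BJ)/def2-SVP in the gas phase was 0.2 kcal/mol too high, which counts as a hit.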